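`Fc1cc(F)cc([C@@H:4]2[CH:8]=[CH:7][CH:3]=[CH:6]2)c1`

A difluorophenyl group sits on C4, a ring carbon that also carries the hydrogen H4, and each of the two ring neighbours of C4, C8 and C6, carries one hydrogen and belongs to a carbon-carbon double bond: `Fc1cc(F)cc([C@@H:4]2[CH:8]=[CH:7][CH:3]=[CH:6]2)c1>>Fc1cc(F)cc([C:4]2=[CH:8][CH:7]=[CH:3][CH2:6]2)c1`. The step drawn here, read from left to right, is a [1,5]-sigmatropic hydrogen shift.

The reactant, `Fc1cc(F)cc([CH:4]2[CH:8]=[CH:7][CH:3]=[CH:6]2)c1`, is a cyclopentadiene with one aryl group on it. Its five-membered ring runs C4, C8, C7, C3, C6 and closes back onto C4. C4 is the one saturated carbon of the ring, with four single bonds: to C8, to C6, to H4 and to the aryl ring. C8 and C7 share one double bond, C3 and C6 share the other, and C7-C3 is the single bond between them. The aryl group is a benzene ring with a fluorine on each of two carbons, both meta to the carbon bonded to C4. Neither fluorine stands on a ring carbon of the diene.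

The hydrogen that moves is H4: H4-C4 breaks and H4-C6 forms, so H4 passes from C4 to its ring neighbour C6. The ring bonds shift with it. C4-C8 rises to a double bond, C7-C3 rises to a double bond, C8-C7 drops to a single bond and C3-C6 drops to a single bond. In the product, `Fc1cc(F)cc([C:4]2=[CH:8][CH:7]=[CH:3][CH2:6]2)c1`, C6 is the new saturated ring carbon and bears two hydrogens, the former H4 among them, while C4 bears the aryl group and no hydrogen.

On geometries from B3LYP-D3(BJ)/def2-SVP throughout: electronic energies in the gas phase, with barriers from the reactant at its lowest located minimum. Between B3LYP-D3(BJ)/def2-SVP and B3LYP-D3(BJ)/def2-TZVP this step's barrier moves by +1.2 kcal/mol: from 23.0 kcal/mol to 24.2 kcal/mol. The 502 steps of its class computed alike show +1.4 kcal/mol in the median for that change, eight of ten between +0.7 kcal/mol and +1.9 kcal/mol: this step lies inside that span. For a next step of this class computed alike: add the class's median to the barrier at B3LYP-D3(BJ)/def2-SVP and allow for 0.7 kcal/mol: so near the sum came to the barrier at B3LYP-D3(BJ)/def2-TZVP in eight of ten or more of these steps. For this step the sum is 24.4 kcal/mol and the barrier at B3LYP-D3(BJ)/def2-TZVP 24.2 kcal/mol: 0.2 kcal/mol apart, within the allowance.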